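The forecaster could see the structures, the list of bonds that change, the level and the medium, and it could see no number from the calculation. As a bench chemist I start with the same drawing: `C/[CH:6]=[C:7](/C)[NH:5][C:8](=O)[NH2:2]>>[H]/[N:5]=[C:7](/C)[CH2:6]C.O=[C:8]=[NH:2]`.

In the starting urea `C/[CH:6]=[C:7](/C)[NH:5][C:8]([NH2:2])=O`, H2 sits on N2, and N5 joins C8 to C7. C7 carries a methyl group and a double bond to C6, and C6 carries the other methyl group. C6-H2 forms, while N2-H2 and N5-C8 break. C8-N2 rises to a double bond, N5-C7 rises to a double bond, and C7-C6 drops to a single bond. H2, N2, C8, N5, C7 and C6 form a ring of six atoms at the transition state. Two pieces leave the ring: `[H]/N=C(/C)CC` and `N=C=O`.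

The forecaster pictured one cyclic shift of electrons around that ring, with H2 moving across from N2 to C6 while N5 let go of C8. The forecaster reasoned that the step should be demanding because a strong N2-H2 bond and an amide-type N5-C8 bond would both have to go before the new bonds were paid for. The forecaster argued that the carbonyl group should make N5-C8 stronger than an ordinary amine carbon-nitrogen bond. The forecaster thought the methyl groups on C6 and C7 would do little to the barrier. The forecaster concluded that these costs would fix the height of the barrier. The forecaster expected N2-H2 to be stretched noticeably beyond a normal bond at the transition state. The forecaster expected N5-C8 to be well elongated and yet unbroken there. The transition state should be balanced between reactant and products, neither clearly early nor clearly late.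

Now to the calculation. On the energies, what follows is electronic energy at ωB97M-V/def2-TZVP on geometries from B3LYP-D3(BJ)/def2-SVP in the gas phase wherever nothing else is named, with each barrier counted from the minimum at the reactant end of the path. The climb out of the urea comes out as a barrier of 58.6 kcal/mol in electronic energy above the minimum at the reactant end of the path at ωB97M-V/def2-TZVP//B3LYP-D3(BJ)/def2-SVP in the gas phase. The blind forecast of 38.0 kcal/mol for the barrier in electronic energy above the minimum at the reactant end of the path at ωB97M-V/def2-TZVP//B3LYP-D3(BJ)/def2-SVP in the gas phase came out 20.6 kcal/mol too low. For the whole fragmentation, the calculation has a reaction energy of 16.4 kcal/mol in electronic energy between the minima at the two ends of the path at ωB97M-V/def2-TZVP//B3LYP-D3(BJ)/def2-SVP in the gas phase.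

Next come the bonds in the optimised structures, beginning with the one that gives up H2. The reactant end has N2-H2 at 1.01 Å at the reactant end of the path, and the saddle point has N2-H2 at 1.55 Å at the transition state. The forecast of 1.30 Å for N2-H2 came out 0.25 Å too short. The carbon-nitrogen bond that breaks starts with N5-C8 at 1.40 Å at the reactant end of the path, and the saddle point has N5-C8 at 1.70 Å at the transition state. The forecast of 1.95 Å for N5-C8 came out 0.25 Å too long. The new bond to H2 shows C6-H2 at 1.31 Å, against C6-H2 at 1.10 Å at the product end of the path.

The saddle point also carries a single imaginary frequency of 1221i cm-1. Three shares describe that motion. Of the stretching of the three forming and breaking bonds in the imaginary mode, N2-H2 makes up 57%. Of the stretching of the three forming and breaking bonds in the imaginary mode, C6-H2 makes up 42%. Of the stretching of the three forming and breaking bonds in the imaginary mode, N5-C8 makes up 1%.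

To judge how far each bond has travelled, I need one convention: the charges are IAO charges and the bond orders are of Wiberg's kind, in the IAO basis, at B3LYP-D3(BJ)/def2-SVP. The three bonds that form or break stand at a bond order of 0.50 for C6-H2 at the transition state, a bond order of 0.31 for N2-H2 and a bond order of 0.60 for N5-C8. The three bonds that only shift in order show a bond order of 1.53 for C8-N2, a bond order of 1.41 for N5-C7 and a bond order of 1.26 for C7-C6. On the atom that receives H2, the reactant end has C6 with a charge of -0.17 e at the reactant end of the path, and the saddle point has C6 with a charge of -0.27 e at the transition state. At the transition state, N2-H2 is further along than N5-C8. C6-H2 has covered 54% of the way to its product bond order at the transition state. N2-H2 has covered 66% of the way to its product bond order. N5-C8 has covered 45% of the way to its product bond order. On average the three forming and breaking bonds stand at 55% of their change in bond order. The calculation adds a synchronicity of 0.90 at the transition state. Along the route, along the path N2-H2 and C6-H2 change together. Along the path the bonds change in one stage. As for the look of the saddle point, the blind forecast that the transition state would be central holds: this is a central transition state.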